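A carbonyl with a vinyl group on one side and a nitrogen carrying methyl and amino groups on the other: that is what the drawing of this step puts at its reacting atoms, `C[N:6](N)[C:4](=[O:5])[CH:2]=[CH2:3]>>C[N:6](N)[CH2:3][CH:2]=[C:4]=[O:5]`. The steps of its class are taken from two public data sets and computed anew: those in which the same pattern of bonds between the same elements forms, breaks and changes in order.

The reactant is an acryloyl group on a substituted hydrazine, with a three-carbon chain, C3, C2 and C4, ending in the carbonyl. C3 is the open end of the chain, a methylene carbon with two hydrogens, double-bonded to C2. C2 bears one hydrogen and has a single bond to C4. C4 bears no hydrogen; it has a double bond to O5 and a single bond to N6. N6 has three neighbours: C4, a methyl carbon and the nitrogen of an amino group. The methyl and amino groups take no part in the bonds that change, and neither the methyl carbon nor the amino nitrogen carries a label. Nothing else sits on the chain.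

The change is a shift of N6 along the chain. The N6-C4 bond breaks and the N6-C3 bond forms, with N6 keeping its methyl and amino groups. The C2-C3 bond drops to a single bond, and the C4-C2 bond rises to a double bond. At the saddle point, four of the reacting atoms, N6, C3, C2 and C4, form a ring, and O5 stands outside it. The product is a ketene: C4 now has double bonds to C2 and O5 and no other neighbour, and C3 is a methylene carbon on N6.

The geometries come from B3LYP-D3(BJ)/def2-SVP; the barriers, electronic energies in the gas phase, count from the minimum at the reactant end of the path. From B3LYP/def2-SVP to B3LYP-D3(BJ)/def2-SVP this step's barrier goes from 54.2 kcal/mol to 53.4 kcal/mol: by -0.8 kcal/mol. In its class, 181 steps computed alike, the same change comes to -0.4 kcal/mol in the median and to between -1.1 kcal/mol and +0.1 kcal/mol in eight of ten: this step lies inside that span. Between B3LYP/def2-SVP and B3LYP-D3(BJ)/def2-SVP the class's median move is small, -0.4 kcal/mol: on a next step of this class computed alike it is the allowance that counts: 0.7 kcal/mol around the barrier at B3LYP/def2-SVP with the median added, as in eight of ten or more of these steps. This step's own sum, 53.8 kcal/mol, misses its barrier at B3LYP-D3(BJ)/def2-SVP by 0.4 kcal/mol: within the allowance; without the median added the miss is 0.8 kcal/mol; this step is one of the 181 steps counted.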